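In `C/C=[C:5](/N)[CH2:4][C:3](N)=[O:9]>>C/C=[C:5](/N)[O:9][C:3](N)=[CH2:4]`, C5-O9 has to form and C5-C4 has to break. By its class are meant the steps of two public data sets, computed anew, that share its pattern of bonds formed, broken and changed in order between the same elements. The reactant `C/C=[C:5](/N)[CH2:4][C:3](N)=[O:9]` is an open-chain primary amide. Its carbonyl carbon C3 carries an amino group and is doubly bonded to O9, and its third bond goes to the methylene carbon C4. C4 bears two hydrogens and joins C3 to C5. C5 is an alkene carbon: it carries a second amino group, and its double bond runs to a carbon that bears one hydrogen and a methyl group. O9 is the one oxygen in the molecule. The reacting atoms are C3, C4, C5 and O9, and at the saddle point they form a ring of four atoms. C5 is the atom that exchanges one partner for another, C4 for O9. C3 remains bonded to C4, to O9 and to its amino group, and the order of two of these bonds changes as drawn: C3-C4 rises to a double bond, and C3-O9 drops to a single bond. No hydrogen changes its place, both amino groups stay on their carbons, and the alkene at C5 stays as drawn, which makes reactant and product isomers. The product `[CH2:4]=[C:3](N)[O:9]/[C:5](N)=C\C` is an open-chain ether: O9 now links C3 to C5, and C4 has become a terminal methylene group doubly bonded to C3. Each of the two carbons on O9 carries an amino group and a carbon-carbon double bond. Counted from the minimum at the reactant end of the path: electronic energies, gas phase, geometries from B3LYP-D3(BJ)/def2-SVP throughout. 86.0 kcal/mol at M06-2X/def2-TZVP, 85.0 kcal/mol at ωB97M-V/def2-TZVP: this step's barrier moves by -1.0 kcal/mol between the two. The 241 steps of its class computed alike show -0.4 kcal/mol in the median for that change, eight of ten between -1.3 kcal/mol and +0.7 kcal/mol: this step lies inside that span. Between M06-2X/def2-TZVP and ωB97M-V/def2-TZVP the class's median move is small, -0.4 kcal/mol: on a next step of this class computed alike it is the allowance that counts: 1.1 kcal/mol around the barrier at M06-2X/def2-TZVP with the median added, as in eight of ten or more of these steps. For this step the sum is 85.6 kcal/mol and the barrier at ωB97M-V/def2-TZVP 85.0 kcal/mol: 0.6 kcal/mol apart, within the allowance; without the median added the miss is 1.0 kcal/mol; this step is one of the 241 steps counted.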